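How high a climb stands between this aryl radical and the alkene of its own side chain? Here is the step as drawn: `c12c(noc1CCN(C2)C(=O)Nc1c(O)[c:9]c(c(C(C)C)c1)OC[CH:7]=[CH2:1])C(NCC)=O>>c1c(c(O)[c:9]2[C@H:7](COc2c1C(C)C)[CH2:1])NC(N1CCc2onc(c2C1)C(NCC)=O)=O`. What happens here is an attack of an aryl radical on an allyl group that closes a five-membered ring.

On the left side, C9 is the radical carbon, a ring position with no hydrogen. Its two ring neighbours carry the allyl ether oxygen and the hydroxyl group. Next to the ether carbon stands an isopropyl group, and next to the hydroxyl carbon stands the urea group, which links the ring to the fused bicycle with its ethyl amide. From the ether oxygen the chain runs through a methylene to C7 and on to the terminal C1. One new bond forms, C7-C9. The alkene bond C1-C7 drops to a single bond, and no bond breaks. On the right side, C7 belongs to the new ring and C1 is a radical methylene end hanging off it.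

How far apart are C7 and C9 in the transition state? And how long is C1-C7 there, set beside the alkene on the left and the single bond on the right? The optimised structures give a C1-C7 separation of 1.32 Å at the path's reactant end. Then comes C7-C9 measuring 2.33 Å at the transition state, alongside C1-C7 measuring 1.34 Å at the saddle point. Then comes C7-C9 measuring 1.51 Å at the end of the path, alongside C1-C7 measuring 1.48 Å at the path's product end.

That leaves the height of the climb: energies are gas-phase free energy (low modes treated after Grimme, 298 K, 1 atm), counted from the starting minimum. Behind both geometries and energies stands a neural network potential named OrbMol v2. This ring closure comes out with a barrier of 2.0 kcal/mol. Where does the step finish? The calculation puts it at a reaction energy of -35.3 kcal/mol, from the first minimum to the last. One starting conformer underlies the barrier. The potential approximates ωB97M-V/def2-TZVPD.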